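The forecaster reasoned from the drawn step `c1n2c(c(C(=O)N[c:8]3[cH:3][c:1](c(Oc4ccccc4)cc3O[C@@H](C)CCC)C)c(n2)O)ccc1.[CH3:2]>>[C@@H:3]1([C:8](NC(=O)c2c3n(cccc3)nc2O)=C(O[C@@H](C)CCC)C=C([C:1]1C)Oc1ccccc1)[CH3:2]` that a new sigma bond at C3 would turn that ring carbon into a tetrahedral center. The drawing shows an addition of a small carbon radical to a carbon of a six-membered aromatic ring. The forecaster reasoned that this would leave a cyclohexadienyl radical. The unpaired electron was expected to spread over C1, C8 and the ring carbon para to C3. The forecaster argued that this spread and the new bond should repay the cost of disrupting the ring. An addition of a reactive alkyl radical should be exothermic, and its transition state should come early. The forming bond should therefore remain long, with C3 only slightly pyramidalized. The forecaster assumed a baseline from the same kind of addition to plain benzene. The substituents were thought to have small and partly opposing effects. Two ether oxygens and an amide nitrogen should make the ring electron rich, and that should impose a slight penalty on a weakly nucleophilic methyl radical. Spin on C8 and C1 should gain some stabilization from the amide nitrogen and the methyl group, and that should offset part of the penalty. The two groups flanking C3 should add a small cost, but an approach from above the ring should largely avoid them. Dispersion between the radical and the large molecule might lower the barrier a little. The forecaster concluded that the barrier would lie close to that of benzene, and that the forming bond would stay long at the saddle point.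

OrbMol v2 (a neural network potential) provided both geometries and energies. The zero is the isolated molecules, with gas-phase electronic energy. In the drawn product C3-C2 is the new bond, and C1-C3 and C3-C8 drop to single bonds. Ring carbon C3 has C1-C3 at 1.39 Å at the path's start and a C3-C8 distance of 1.39 Å in the path's first minimum. Next comes a C1-C3 distance of 1.42 Å in the transition state, beside a C3-C8 length of 1.41 Å at the saddle point. Between C3 and the methyl carbon the calculation returns C3-C2 of length 2.19 Å at the transition state. The forecast of 2.28 Å for C3-C2 came out 0.09 Å too long. Then come a C3-C2 distance of 1.54 Å at the path's product end, a C1-C3 distance of 1.51 Å at the product end and a C3-C8 distance of 1.50 Å at the product end of the path. The energy of the step is a -19.3 kcal/mol reaction energy between the isolated, relaxed molecules of both sides. The climb comes out as a barrier of 6.7 kcal/mol. The blind guess of 8.5 kcal/mol for the barrier was 1.8 kcal/mol too high. The path started from a single starting conformer. The potential aims to copy ωB97M-V/def2-TZVPD. A fit to DFT on like steps raised the energy of the separated reactants by four tenths of a kcal/mol.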